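The forecaster saw only the structures, the bonds that change, the level, the medium and what was asked; it saw no number of the calculation. The step as drawn: `c1ccc([N+:2](=[CH2:8])[O-:4])cc1.C[Se][CH:3]=[CH2:9]>>C[Se][C@@H:3]1[CH2:8][N:2](c2ccccc2)[O:4][CH2:9]1`. The step drawn here, read from left to right, is a 1,3-dipolar cycloaddition of a nitrone to an alkene. Partner A is `[CH2:8]=[N+:2]([O-:4])c1ccccc1`, which bears N2, O4 and C8, and partner B is `[CH2:9]=[CH:3][Se]C`, which bears C3 and C9. Reading the drawing: C8 of partner A joins C3 of partner B, and O4 joins C9, so two bonds form and a five-membered ring closes. C8-N2 drops to a single bond, and so does C3-C9. The phenyl group stays on N2 and the methylseleno group stays on C3.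

The forecaster reasoned that the methylseleno group would act as a polarizable donor. It reasoned that this group would raise the alkene's highest occupied orbital and enlarge the coefficient on C9. C8 was thought to be the electrophilic end of the dipole, and it would prefer the terminal carbon. The path drawn would force C8 onto the internal carbon C3, which the forecaster judged less nucleophilic. The forecaster expected the substituent on C3 and the mismatch of coefficients to stretch C8-C3. It expected O4-C9 to be the shorter contact because C9 should carry the larger coefficient. The forecaster assumed that the phenyl group on N2 would withdraw some density from the dipole and slightly lower its lowest unoccupied orbital. From these effects it guessed one value for the barrier. The forecaster judged that the transition state would be central.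

Start with the finished bonds. The calculation has C8-C3 at 1.54 Å at the product end of the path and O4-C9 at 1.42 Å. Now turn to the saddle point. The optimised structure there has C8-C3 at 2.20 Å at the transition state. The forecast of 2.28 Å for C8-C3 is 0.08 Å longer than the calculated value and counts as a hit. On the oxygen side it has O4-C9 at 2.13 Å. The forecast of 2.08 Å for O4-C9 is 0.05 Å shorter than the calculated value and counts as a hit.

Next come the bond orders: by bond order is meant the Wiberg bond order in the IAO basis, by charge the IAO charge, at B3LYP-D3(BJ)/def2-SVP. What is left of the old bonds? The structure has C8-N2 with a bond order of 1.34 at the transition state, C3-C9 with a bond order of 1.54 and N2-O4 with a bond order of 1.20. And how far have the new bonds come? The calculation finds C8-C3 with a bond order of 0.39 and O4-C9 with a bond order of 0.34. On average the two forming bonds stand at 37% of their change in bond order. On the position of the saddle point along the path, the blind forecast that the transition state would be central does not hold: this is an early transition state. And the path as a whole: along the path the bonds change in one stage.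

Now the energies: here the level is PBE0-D3(BJ)/def2-TZVP//B3LYP-D3(BJ)/def2-SVP in the gas phase, energies are told in electronic energy and a barrier is measured from the separated molecules, save where something else is named. Across the whole step, the calculation gives a reaction energy that comes to -36.3 kcal/mol between the separate, relaxed molecules of the two sides, in electronic energy at PBE0-D3(BJ)/def2-TZVP//B3LYP-D3(BJ)/def2-SVP in the gas phase. The climb comes out first as a 6.0 kcal/mol barrier above the separated molecules, in electronic energy at B3LYP-D3(BJ)/def2-SVP in the gas phase. What goes into that climb? The 12.0 kcal/mol of electronic energy to distort partner A, the 8.7 kcal/mol of electronic energy to distort partner B and the electronic interaction energy of -14.7 kcal/mol between them add up to the barrier of 6.0 kcal/mol in electronic energy above the separated molecules at B3LYP-D3(BJ)/def2-SVP in the gas phase. Partner by partner, the electronic distortion energy of partner B at B3LYP-D3(BJ)/def2-SVP in the gas phase, 8.7 kcal/mol, is smaller than that of partner A, 12.0 kcal/mol. The main figure for the climb is an 8.9 kcal/mol barrier above the separated molecules, in electronic energy at PBE0-D3(BJ)/def2-TZVP//B3LYP-D3(BJ)/def2-SVP in the gas phase. The blind forecast of 14.5 kcal/mol for the barrier in electronic energy above the separated molecules at PBE0-D3(BJ)/def2-TZVP//B3LYP-D3(BJ)/def2-SVP in the gas phase lies 5.6 kcal/mol over the calculated value.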